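`CC(=O)c1cccc[c:4]1[O:2][C:7](C)=[S:1]`

C4-S1 has to be made and C4-O2 has to be broken in `CC(=O)c1cccc[c:4]1[O:2][C:7](C)=[S:1]>>CC(=O)c1cccc[c:4]1[S:1][C:7](C)=[O:2]`.

The step drawn here, read from left to right, is a 1,3 shift of an aryl group from oxygen to sulfur in O-aryl thiono compounds.

What is the molecule on the left? It is `CC(=O)c1cccc[c:4]1[O:2][C:7](C)=[S:1]`, a benzene ring with two substituents on neighbouring ring carbons. One of these carbons, C4, carries O2; the other carries an acetyl group. O2 links C4 to C7, and C7 bears a methyl group and a double bond to S1. S1 is a terminal atom here, with C7 as its one partner.

What is the molecule on the right? It is `C[C:7](=[O:2])[S:1][c:4]1ccccc1C(C)=O`, an isomer of the left-hand molecule and a thioester. S1 now links C4 to C7, and O2 is the terminal atom, with C7 as its one partner.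

What changes at C7? O2-C7 rises to a double bond, and C7-S1 drops to a single bond.

What flanks C4 in the ring? One neighbouring ring carbon bears the acetyl group, and the other bears a hydrogen. C4 itself has no hydrogen on either side of the step, and its one bond outside the ring runs to a heteroatom: oxygen on the left, sulfur on the right.

The comparison is of electronic energies in the gas phase; the two levels differ in how the energy is computed, not in the structures: the geometries are those of B3LYP-D3(BJ)/def2-SVP; each reaction energy is taken between the reactant and the product, each at its lowest located minimum. For this step the calculation gives a reaction energy of -8.8 kcal/mol at B3LYP-D3(BJ)/def2-SVP and of -12.2 kcal/mol at B3LYP-D3(BJ)/def2-TZVP; that is a shift of -3.4 kcal/mol. In this class, with 253 steps counted, the same change of level shifts the reaction energy by -2.4 kcal/mol in the median, by -2.9 kcal/mol to -2.2 kcal/mol in eight of ten; among those counted, this step lies under that span. Given a further step of the class, the estimate of the reaction energy at B3LYP-D3(BJ)/def2-TZVP is the value at B3LYP-D3(BJ)/def2-SVP less 2.4 kcal/mol, with a margin of 0.5 kcal/mol, that span's farthest reach from its median; the margin is on the shift between the two levels alone, not on how accurate either level is. Applied to this step, the rule turns -8.8 kcal/mol into -11.2 kcal/mol (less 2.4 kcal/mol), against -12.2 kcal/mol at B3LYP-D3(BJ)/def2-TZVP, 1.0 kcal/mol away, outside the margin; if the 2.4 kcal/mol is left out, the gap comes to 3.4 kcal/mol.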